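`N#CC[S@@:3](=O)[O:8][CH2:5][C:9](Cl)=[CH2:2]`

Let us begin with the ring in which the bonds change: five reacting atoms at the saddle point, S3, O8, C5, C9 and C2. We draw the step on the board: `N#CC[S@@:3](=O)[O:8][CH2:5][C:9](Cl)=[CH2:2]>>N#CC[S:3](=O)([CH2:2][C:9](Cl)=[CH2:5])=[O:8]`. On the left, S3 carries a doubly bonded oxygen, a methylene bearing the cyano group, and O8. O8 is joined to C5, C5 is joined to C9, which bears the chlorine, and C9 is double-bonded to C2, a methylene end. Going across the arrow, C2-S3 forms and C5-O8 breaks. In the same step, C9-C5 rises to a double bond, C2-C9 drops to a single bond, and O8-S3 rises to a double bond. As drawn, from left to right, this step is a [2,3] rearrangement of an allyl sulfinate to an allyl sulfone.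

The saddle point and the minima on both sides are optimised at B3LYP-D3(BJ)/def2-SVP, and each further level is a single point on those geometries. How high is the barrier, and does the step release energy or cost it? What does each further level make of this saddle point? The setting, unless another is named: electronic energy, B3LYP-D3(BJ)/def2-SVP, the gas phase, with a barrier measured from the reactant at its lowest located minimum. On the geometry's own level, the calculation arrives at a barrier that comes to 37.9 kcal/mol above the reactant at its lowest located minimum, in electronic energy at B3LYP-D3(BJ)/def2-SVP in the gas phase. The two ends of the step are separated by a reaction energy of 6.1 kcal/mol between the reactant and the product, each at its lowest located minimum, in electronic energy at B3LYP-D3(BJ)/def2-SVP in the gas phase.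

We take the levels on the basis set of the geometry, one functional after another. The step now faces a barrier that comes to 39.1 kcal/mol above the reactant at its lowest located minimum, in electronic energy at B3LYP/def2-SVP//B3LYP-D3(BJ)/def2-SVP in the gas phase. Its two ends are separated by a reaction energy of 8.1 kcal/mol between the reactant and the product, each at its lowest located minimum, in electronic energy at B3LYP/def2-SVP//B3LYP-D3(BJ)/def2-SVP in the gas phase. Going from B3LYP-D3(BJ)/def2-SVP to B3LYP/def2-SVP//B3LYP-D3(BJ)/def2-SVP, in electronic energy in the gas phase, raises the barrier, counted from the reactant at its lowest located minimum, by 1.2 kcal/mol.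

What about the next functional on this basis set? The step faces a barrier that comes to 44.6 kcal/mol above the reactant at its lowest located minimum, in electronic energy at ωB97X-D/def2-SVP//B3LYP-D3(BJ)/def2-SVP in the gas phase. Its ends are separated by a reaction energy of 4.2 kcal/mol between the reactant and the product, each at its lowest located minimum, in electronic energy at ωB97X-D/def2-SVP//B3LYP-D3(BJ)/def2-SVP in the gas phase. Going from B3LYP-D3(BJ)/def2-SVP to ωB97X-D/def2-SVP//B3LYP-D3(BJ)/def2-SVP, in electronic energy in the gas phase, raises the barrier, counted from the reactant at its lowest located minimum, by 6.7 kcal/mol.

Now we keep that functional and change the basis set. The board takes a barrier that comes to 37.3 kcal/mol above the reactant at its lowest located minimum, in electronic energy at ωB97X-D/def2-TZVP//B3LYP-D3(BJ)/def2-SVP in the gas phase. For the two ends of the step we write a reaction energy of -10.3 kcal/mol between the reactant and the product, each at its lowest located minimum, in electronic energy at ωB97X-D/def2-TZVP//B3LYP-D3(BJ)/def2-SVP in the gas phase. Going from B3LYP-D3(BJ)/def2-SVP to ωB97X-D/def2-TZVP//B3LYP-D3(BJ)/def2-SVP, in electronic energy in the gas phase, moves the barrier, counted from the reactant at its lowest located minimum, by 0.6 kcal/mol: the two values count as about the same.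

One functional remains, on the basis set we have just reached. The step faces a barrier that comes to 40.5 kcal/mol above the reactant at its lowest located minimum, in electronic energy at M06-2X/def2-TZVP//B3LYP-D3(BJ)/def2-SVP in the gas phase. Its ends are separated by a reaction energy of -6.1 kcal/mol between the reactant and the product, each at its lowest located minimum, in electronic energy at M06-2X/def2-TZVP//B3LYP-D3(BJ)/def2-SVP in the gas phase. Going from B3LYP-D3(BJ)/def2-SVP to M06-2X/def2-TZVP//B3LYP-D3(BJ)/def2-SVP, in electronic energy in the gas phase, raises the barrier, counted from the reactant at its lowest located minimum, by 2.6 kcal/mol.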